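The question: for `Brc1ccc(-c2cccc[c:7]2[N+:9]#[C-:2])cc1>>Brc1ccc(-c2cccc[c:7]2[C:2]#[N:9])cc1`, which bonds change, and how high is the barrier of the step?

C7 is a carbon of a benzene ring, and it carries the isocyano group through N9. N9 bears a formal positive charge and C2, the end of the group, a formal negative charge, with a triple bond between the two. C2 has N9 as its sole neighbour in the reactant. The ring carbon next to C7 carries the second benzene ring, so the molecule is a biaryl, two six-membered rings joined by one carbon-carbon bond, and the bromine stands para to that link on the second ring. No labelled atom lies on the second ring.

Now the right-hand side of the reaction. C7 is bonded to C2 there, and N9 has C2 as its sole neighbour: the group on the ring is now a cyano group, and the product bears no formal charge. The atoms are the same on both sides, so reactant and product are isomers, and the two-atom group is attached by its other end. Counted around C7, the ring carbon keeps its two ring neighbours and exchanges N9 for C2 as its third neighbour. The triple bond of the group is drawn on both sides, and the biaryl link and the bromine are drawn unchanged as well. The first part of the answer therefore comes from the drawing: one bond forms and one breaks in the same step, C7-C2 forms and C7-N9 breaks. The second part, the height of the barrier, takes a calculation.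

Energies are electronic, at B3LYP-D3(BJ)/def2-SVP; the barrier is counted from the minimum at the reactant end of the path; each number in a solvent rests on single points at the gas-phase geometries and is set against the gas phase; 0.5 kcal/mol or less counts as about the same. In the calculation, the step from the isocyanide to the nitrile has a barrier of 42.1 kcal/mol in the gas phase. For acetonitrile, the conductor-like model raises the barrier by 0.6 kcal/mol; SMD leaves it unchanged to the tenth of a kcal/mol: the second counts as about the same as in the gas phase. For toluene, the conductor-like model raises the barrier by 0.4 kcal/mol; SMD leaves it unchanged to the tenth of a kcal/mol: both count as about the same as in the gas phase. Between the two solvents in the conductor-like model the barrier differs by 0.2 kcal/mol, which counts as about the same. The bromine-bearing ring stays bonded to the ring of C7 at both ends of the step. By charge is meant the IAO charge. The labelled atoms are C7, the ring carbon that bears the group, and N9 and C2, the nitrogen and the carbon of that group; at them C7-N9 breaks and C7-C2 forms. At the transition state the labelled atoms bear about as much charge, signs aside, as at the reactant end of the path. Take 100 steps computed alike whose labelled atoms bear about as much charge, signs aside, at the transition state: acetonitrile in the conductor-like model lowers the barrier in 48 of them, leaves it about the same in 35 and raises it in 17; this step is among the 17 with the higher barrier; in SMD acetonitrile leaves this step's barrier about the same.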